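Two bonds have to change in `CCO[C:9]([N-:1][N+:5]#[C:3]C)=[C:8](C)[CH3:2]>>CCO/[C:9](=[N:1]/[N:5]=[CH:3]/C)[C:8](C)=[CH2:2]`: H2-C3 forms and H2-C2 breaks.

The step drawn here, read from left to right, is a [1,6] shift of hydrogen from a methyl group, cis to the dipole on the far carbon of the vinyl group, to the nitrile carbon of an N-vinyl nitrile imine, giving an azine. This shift is one of two rival steps of this nitrile imine, and this calculation does not show it to beat the other, ring closure to a 4H-pyrazole; with an alkoxy group on its inner carbon the product has an azine's skeleton, but strictly it is a hydrazonate ester.

What surrounds these atoms in the drawing? H2 starts on C2, a methyl carbon attached to C8. C8 also carries a second methyl group and is double-bonded to C9, which bears the ethoxy group and N1. From N1 the chain runs through N5 to C3, and C3 carries a methyl group of its own. The formal charges stand on N1, negative, and N5, positive.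

What else must change for H2 to reach C3? C2-C8 rises to a double bond, and so does C9-N1, while C8-C9 drops to a single bond. N5-C3 is drawn triple on the left and double on the right. Does all of this happen in a single passage, or does the path break into separate stages? The path runs in one stage.

How long are the two bonds to H2 at the saddle point? The optimised structure has 1.44 Å for H2-C3 and 1.30 Å for H2-C2 at the transition state. For comparison, the two ends of the path have H2-C2 at 1.11 Å at the reactant end of the path and H2-C3 at 1.11 Å at the product end of the path.

How far has each bond come? By bond order is meant the Wiberg bond order in the IAO basis, by charge the IAO charge, at B3LYP-D3(BJ)/def2-SVP. The calculation finds a bond order of 0.37 for H2-C3 at the transition state and a bond order of 0.56 for H2-C2. H2-C3 has made 40% of its change in bond order, and H2-C2 has made 41% of its change in bond order. H2-C2 and H2-C3 are about equally far along at the transition state.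

Where between reactant and product does this saddle point stand? This is a central transition state.

What has happened along the carbon and nitrogen chain by then? The saddle point carries a bond order of 1.26 for C2-C8 at the transition state, a bond order of 1.30 for C9-N1 and a bond order of 1.39 for C8-C9. Toward the nitrile end stand a bond order of 2.01 for N5-C3 and a bond order of 1.30 for N5-N1.

How much charge does the travelling hydrogen carry? The computed values are H2 with a charge of 0.12 e at the reactant end of the path and H2 with a charge of 0.11 e at the transition state.

How high is the climb to this point? What follows is free energy (low modes after Grimme, 1 M) at B3LYP-D3(BJ)/def2-TZVP on geometries from B3LYP-D3(BJ)/def2-SVP in the gas phase, with each barrier counted from the reactant at its lowest located minimum, wherever nothing else is named. The passage costs a barrier of 21.0 kcal/mol above the reactant at its lowest located minimum, in free energy (low modes after Grimme, 1 M) at B3LYP-D3(BJ)/def2-TZVP//B3LYP-D3(BJ)/def2-SVP in the gas phase.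

Where does the step end? It closes with a reaction energy that comes to -26.8 kcal/mol between the reactant and the product, each at its lowest located minimum, in free energy (low modes after Grimme, 1 M) at B3LYP-D3(BJ)/def2-TZVP//B3LYP-D3(BJ)/def2-SVP in the gas phase.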